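`Br[c:9]1[n:5][n:1][cH:2][n:6][n:11]1.CO[C:7]#[CH:10]>>CO[C:7]1=[CH:10][C@:9]2(Br)[N:5]=[N:1][C@H:2]1[N:6]=[N:11]2`

`CCC[c:9]1[n:5][n:1][cH:2][n:6][n:11]1.CO[C:7]#[CH:10]>>CCC[C@:9]12[N:5]=[N:1][C@H:2]([N:6]=[N:11]1)[C:7](OC)=[CH:10]2`

Taken from left to right as drawn, each of the two reactions is a Diels-Alder reaction of an azine with an alkyne.

Same in both reactions, the bromo member and the propyl member alike: the alkyne on the left-hand side, with the methoxy group on C7 and a hydrogen on C10, and a six-membered ring of C9, N5, N1, C2, N6 and N11, four nitrogens and two carbons, with a hydrogen on C2. Each left-hand side is these two separate molecules. Each right-hand side is one bicyclic molecule, with C9 and C2 as bridgeheads joined by three two-atom bridges: N5-N1, N11-N6 and C10-C7. New on the right, for both members: two bonds, C9-C10 and C2-C7. Note the pairing: C10, the hydrogen-bearing alkyne carbon, is bound to C9, and C7, the methoxy-bearing one, to C2. As drawn, every pair of atoms bonded on the left stays bonded on the right, and what is gone is multiple bonding: C9-N5, C9-N11, N1-C2 and N6-C2 are single bonds on the right, and C10-C7, triple on the left, is double there. N5-N1 and N11-N6 are double bonds on the right. The one changed group: bromine in the bromo member, a propyl chain in the propyl member. It sits directly on C9, an atom whose bonds change, on both sides. On the right-hand side C9 holds it along with N5, N11 and C10.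

A difference of 1.0 kcal/mol or less is too close to call; above that, the lower reaction energy is the more negative or less positive one; the structures of reactants and products were optimised once, at B3LYP-D3(BJ)/def2-SVP, and both levels use them; both reaction energies are defined alike: the difference between the separate, relaxed molecules of the two sides, with the left-hand side subtracted; only the level changes; the reaction energies stay electronic and in the gas phase.

At B3LYP-D3(BJ)/def2-SVP, -48.3 kcal/mol is computed as the reaction energy of the bromo member, -48.0 kcal/mol as that of the propyl member; neither is named as the lower, since 0.3 kcal/mol is too close to call.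

The bromo member's reaction energy at B3LYP-D3(BJ)/def2-TZVP amounts to -43.9 kcal/mol, the propyl member's to -42.7 kcal/mol; the bromo member's reaction energy is the lower of the two, by 1.2 kcal/mol.

The propyl member's reaction energy less the bromo member's equals the energy of an exchange on paper, in which the propyl member's reaction runs forwards and the bromo member's backwards.

The bromo member's reaction energy shifts by +4.4 kcal/mol between B3LYP-D3(BJ)/def2-SVP and B3LYP-D3(BJ)/def2-TZVP; the propyl member's shifts by +5.3 kcal/mol; the difference reads +0.3 kcal/mol at B3LYP-D3(BJ)/def2-SVP and +1.2 kcal/mol at B3LYP-D3(BJ)/def2-TZVP and so changes by 0.9 kcal/mol.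

For 100 counted pairs from 84 reactions of the class, the median shift of a reaction energy is 4.9 kcal/mol in size, the median change of a difference 0.6 kcal/mol; eight in ten differences change by 1.0 kcal/mol or less; for the 82 pairs that can be ranked at B3LYP-D3(BJ)/def2-SVP, the ranking at B3LYP-D3(BJ)/def2-TZVP is the same in 77, reversed in none and too close to call in 5; this pair is one of the pairs counted for the class.

If a further pair from the class is to be judged, the difference at B3LYP-D3(BJ)/def2-TZVP can be put equal to the one at B3LYP-D3(BJ)/def2-SVP, a rule that is off by 1.0 kcal/mol or less eight times out of ten; the ranking is kept in 77 of 82 ranked pairs; single reaction energies are shifted at least twice as much, 4.9 kcal/mol against 0.6 kcal/mol in the median; whether either level is right in itself, these counts do not say.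

In this pair the difference changes by 0.9 kcal/mol, within the rule's 1.0 kcal/mol; and a ranking is possible at B3LYP-D3(BJ)/def2-TZVP (the bromo member lower) but not at B3LYP-D3(BJ)/def2-SVP.

How often such an estimate holds was counted on some computed cases of the class; for further cases it may hold less often.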